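`C=C/[CH:4]=[N+:5](\C)[CH2-:7].CCO[C:1]#[CH:3]`

The bonds change in a ring of five atoms: C4, N5 and C7 of the one partner, C1 and C3 of the other. Take nothing about that ring on trust; start from the drawing. The reaction as drawn is `C=C/[CH:4]=[N+:5](\C)[CH2-:7].CCO[C:1]#[CH:3]>>C=C[C@@H:4]1[N:5](C)[CH2:7][CH:3]=[C:1]1OCC`. As drawn, from left to right, this step is a 1,3-dipolar cycloaddition of an azomethine ylide to an alkyne.

In `C=C/[CH:4]=[N+:5](/[CH2-:7])C`, N5 carries a formal positive charge and a double bond to C4, and C7 is a methylene end with a formal negative charge. N5 also holds a methyl group, and C4 holds a vinyl group. In `[CH:3]#[C:1]OCC`, C1 and C3 are joined by a triple bond; C1 bears the ethoxy group and C3 bears a hydrogen. The drawing of `C=C[C@H:4]1[C:1](OCC)=[CH:3][CH2:7][N:5]1C` has a neutral N5 in a five-membered ring, with C3 and C1 joined by a double bond and the ethoxy group still on C1. Two bonds form, C4-C1 and C7-C3. C4-N5 drops to a single bond. C1-C3 is drawn triple on the left and double on the right.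

For all that comes, energies are given in electronic energy at B3LYP-D3(BJ)/def2-SVP in the gas phase and a barrier is counted from the complex of the two partners, unless something else is named. Bond orders are Wiberg bond orders in the IAO basis and charges are IAO charges.

Where does the transition state lie? The transition state is reached at 25% of the stretch of the path in which the bonds change. What separates C4 from C1 and C7 from C3 at that spot, and at what energy? At 25% of the stretch of the path in which the bonds change, the electronic energy at B3LYP-D3(BJ)/def2-SVP in the gas phase is 5.5 kcal/mol above the complex of the two partners, with C4-C1 at 2.47 Å (bond order 0.17), C7-C3 at 2.51 Å (0.20). How high is the barrier, then? The calculation arrives at a 5.5 kcal/mol barrier at B3LYP-D3(BJ)/def2-SVP in the gas phase, in electronic energy, above the complex of the two partners. Beside it stands a 5.6 kcal/mol barrier at ωB97M-V/def2-TZVP//B3LYP-D3(BJ)/def2-SVP in the gas phase, in electronic energy, above the complex of the two partners.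

Is either new bond ahead of the other at this saddle point? C7-C3 and C4-C1 are about equally far along at the transition state. And how far have the two of them come in bond order? At the transition state the two forming bonds stand, on average, at 18% of their change in bond order; under 40% counts as early and over 60% as late, so it is early; the per cent of the stretch measures something else, the place on the way.

Does that balance hold along the path, or does one of C4-C1 and C7-C3 break away from the other? Along the path C7-C3 and C4-C1 change together. By which point has each of them made half of its change? C4-C1 has made half of its change by 52% of the stretch of the path in which the bonds change, and C7-C3 has made half of its change by 48% of that stretch. The path runs in one stage.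

What have C4-C1 and C7-C3 become toward the close of the stretch? At 99% of the stretch of the path in which the bonds change, the electronic energy at B3LYP-D3(BJ)/def2-SVP in the gas phase is 61.9 kcal/mol below the complex of the two partners, with C4-C1 at 1.61 Å (bond order 0.91), C7-C3 at 1.57 Å (0.98). And at 99% of that stretch the path is not yet at its end: the energy there lies 16.7 kcal/mol above the minimum at the product end of the path. The calculation gives a reaction energy of -78.6 kcal/mol at B3LYP-D3(BJ)/def2-SVP in the gas phase, in electronic energy, between the minima at the two ends of the path.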